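What could the forecaster see? It had the structures, the bonds that change, the level and the medium. It could see no number from the calculation. I begin from the same drawing.

`C[C@@H](OC[C@@]1(c2ccccc2)CC[C@H](C(=O)NC2CC2)C[N@@+:9]1([CH2:6][CH:5]=[CH2:4])[O-:7])c1cc(C(F)(F)F)cc(C(F)(F)F)c1>>FC(F)(c1cc([C@@H](C)OC[C@@]2([N:9]([O:7][CH2:4][CH:5]=[CH2:6])C[C@@H](C(=O)NC3CC3)CC2)c2ccccc2)cc(c1)C(F)(F)F)F`

The reaction is a [2,3]-sigmatropic shift of an N-allyl amine oxide.

I read the structures first. The molecule holds a six-membered ring with one nitrogen in it. That ring nitrogen is N9. In the reactant N9 carries a formal positive charge and O7 a formal negative one. N9 also bears the allyl group through C6. The ring carbon beside N9 bears a phenyl group and an ether arm. In the product O7 bears the allyl group through C4, and N9 is neutral. So C4-O7 forms and C6-N9 breaks. C4-C5 turns into a single bond, and C5-C6 becomes double.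

Now the forecaster's reasoning. The forecaster reasoned that neutralising the charged nitrogen-oxygen unit would make the step strongly exothermic. It expected an early transition state with both partial bonds long. It thought the positive nitrogen would make C6-N9 weak and easy to stretch. The forecaster reasoned that loosening C6-N9 should relieve the heavily substituted nitrogen and lower the barrier somewhat. It mistakenly expected contacts with the amide hydrogen to stabilise the oxide oxygen in the reactant, where the amide is trans to O7 on the ring and its hydrogen is out of reach. On that premise it thought part of the stabilisation would be lost at the transition state and that this would raise the barrier. It expected C4-O7 to be the longer partial bond.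

Now the calculation. The neural network potential OrbMol v2 supplied both energies and geometries. One convention comes before any energy: values are gas-phase electronic energy, measured from the minimum at the start of the path, if nothing else is said.

For the whole step I note a reaction energy that comes to -13.3 kcal/mol from one end of the path to the other. How high is the climb? The calculation gives a 21.0 kcal/mol barrier. The blind forecast of 19.0 kcal/mol for the barrier lies 2.0 kcal/mol under the calculated value. A single initial conformer lies behind the barrier.

I commit to the breaking bond next, with C6-N9 measuring 1.52 Å in the path's first minimum. Then comes C6-N9 measuring 2.05 Å in the transition structure. The forecast of 1.95 Å for C6-N9 is 0.10 Å shorter than the calculated value.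

GFN2-xTB yielded the Wiberg bond orders. For the breaking bond I note a C6-N9 bond order of 0.37 at the transition state. The allyl carbons carry a C5-C6 bond order of 1.45 and a C4-C5 bond order of 1.49. The forming bond has a C4-O7 bond order of 0.36.

One length remains to settle. For the forming bond I note C4-O7 at 1.43 Å at the end of the path. Beside it stands C4-O7 measuring 2.04 Å at the saddle. The forecast of 2.10 Å for C4-O7 is 0.06 Å longer than the calculated value. The potential mimics ωB97M-V in def2-TZVPD. To match DFT on steps of this kind, the energy of the saddle point was lowered by three tenths of a kcal/mol.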